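The bonds to be made and broken are named by the labels of the reaction as drawn, `C[Se:8]C1OCCO1.FC(F)(F)[C:2](=[O:1])[O:7][OH:5]>>C[Se@:8](C1OCCO1)=[O:5].FC(F)(F)[C:2]([OH:1])=[O:7]`: Se8-O5 and H5-O1 form, while O5-H5 and O5-O7 break. As drawn, from left to right, this step is an oxidation of a selenide to the selenoxide by a peracid.

Two molecules stand on the left. The selenide `C[Se:8]C1OCCO1` has Se8 bonded to two carbons, one of a methyl group and one of a ring. That ring is a dioxolane of five atoms, three carbons and two oxygens. The ring carbon on Se8 stands between the two ring oxygens, and it also bears a hydrogen. The peracid `[O:1]=[C:2]([O:7][OH:5])C(F)(F)F` is trifluoroperacetic acid. Its C2 carries a trifluoromethyl group, a double bond to O1 and a single bond to O7. From O7 the chain runs on to O5, the peroxide oxygen that carries H5.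

Two molecules stand on the right as well: the selenoxide `C[Se@@:8](=[O:5])C1OCCO1` and trifluoroacetic acid `[O:7]=[C:2]([OH:1])C(F)(F)F`. In the selenoxide, Se8 bears O5, drawn with a double bond, beside the methyl group and the ring carbon, and the drawing gives Se8 a defined configuration. O5 leaves O7 and passes to Se8. H5 leaves O5 and passes to O1. At C2 the two oxygens exchange their roles: C2-O1 drops to a single bond, and O7-C2 rises to a double bond.

The two levels differ in how the energy is computed, not in the structures: the geometries are those of B3LYP-D3(BJ)/def2-SVP; by reaction energy is meant the difference between the separate, relaxed molecules of the two sides; electronic energies in the gas phase are used throughout. For this step the calculation gives a reaction energy of -29.2 kcal/mol at B3LYP-D3(BJ)/def2-SVP and of -33.3 kcal/mol at ωB97M-V/def2-TZVP, a shift of -4.1 kcal/mol. Within the class, over 47 counted steps, shifts run from -6.0 kcal/mol to -3.7 kcal/mol in eight cases of ten, with a median of -5.1 kcal/mol; this step is among those counted and lies inside that span. With a further step of this class in hand, the estimate of the reaction energy at ωB97M-V/def2-TZVP is the value at B3LYP-D3(BJ)/def2-SVP less 5.1 kcal/mol, with a margin of 1.4 kcal/mol, as far as that span reaches from the median; what the margin covers is the shift's spread among the counted steps, not the error of either level. On this step: -29.2 kcal/mol less 5.1 kcal/mol gives -34.3 kcal/mol; the value computed at ωB97M-V/def2-TZVP is -33.3 kcal/mol, a gap of 1.0 kcal/mol, inside the margin; taken over unchanged, the value at B3LYP-D3(BJ)/def2-SVP would lie 4.1 kcal/mol from the one at ωB97M-V/def2-TZVP.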